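`O=C(C(F)(F)F)[C:7]([CH2:8][CH2:2][CH:9]=[CH2:5])=[CH2:6]`

A: The trifluoroacetyl group sits on C7, and C7 also carries the methylene end C6 by a double bond. Next to C7 stands C8, a methylene group, joined to a second methylene group, C2. C2 is joined to C9, and C9 carries the methylene end C5 by a double bond. The step as drawn is `O=C(C(F)(F)F)[C:7]([CH2:8][CH2:2][CH:9]=[CH2:5])=[CH2:6]>>O=C(C(F)(F)F)[C:7](=[CH2:8])[CH2:6][CH2:5][CH:9]=[CH2:2]`.

B: Which bonds change?

A: C5-C6 forms and C2-C8 breaks. C9-C2 rises to a double bond and C8-C7 rises to a double bond. C5-C9 drops to a single bond and C7-C6 drops to a single bond. Leave the labels off and both sides read `C=CCCC(=C)C(=O)C(F)(F)F`.

A: The step drawn here, read from left to right, is a Cope rearrangement.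

B: What should one expect from the structures alone?

A: The forecaster reasoned that the trifluoroacetyl group sat on an equivalent site on both sides. It concluded that no bias would exist between them, and it expected a central transition state.

B: And the two bonds?

A: The forecaster expected C5-C6 and C2-C8 to change together, and it pictured the path running in one smooth stage.

B: What about the height?

A: The forecaster reasoned that the group on C7 should stabilise the partial radical or charge developing at that carbon. It expected this to pull the barrier below that of the parent without the group.

B: In what terms do the numbers come?

A: Barriers are counted from the minimum at the reactant end of the path; unless something else is named they are given in electronic energy, in the gas phase, at B3LYP-D3(BJ)/def2-SVP. By bond order is meant the Wiberg bond order in the IAO basis, by charge the IAO charge.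

B: Where do C5-C6 and C2-C8 stand on the way up?

A: In the calculation, at 25% of the stretch of the path in which the bonds change the electronic energy at B3LYP-D3(BJ)/def2-SVP in the gas phase is 16.2 kcal/mol above the minimum at the reactant end of the path, with C5-C6 at 2.20 Å (bond order 0.24), C2-C8 at 1.62 Å (0.89).

B: Where does the transition state lie?

A: On the computed path, the transition state comes at 52% of the stretch of the path in which the bonds change. The blind forecast that the transition state would be central holds: the two forming and breaking bonds have made 53% of their change in bond order at the transition state, on average: by that measure (under 40% early, over 60% late) it is central; where it lies on the way, in per cent of the stretch, is another measure. The six reacting atoms form a ring there, a chair.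

B: How high is it?

A: The calculation comes to a barrier in electronic energy above the minimum at the reactant end of the path at ωB97M-V/def2-TZVP//B3LYP-D3(BJ)/def2-SVP in the gas phase that comes to 30.0 kcal/mol. Beside it stands a barrier in electronic energy above the minimum at the reactant end of the path at B3LYP-D3(BJ)/def2-SVP in the gas phase that comes to 23.9 kcal/mol. The blind forecast of 29.0 kcal/mol for the barrier in electronic energy above the minimum at the reactant end of the path at B3LYP-D3(BJ)/def2-SVP in the gas phase was 5.1 kcal/mol too high.

B: Do C5-C6 and C2-C8 change together or one after the other?

A: The blind forecast that the two bonds would change together along the path does not hold: along the path C5-C6 changes before C2-C8. C5-C6 reaches half of its change at 39% of the stretch of the path in which the bonds change, while C2-C8 reaches half of its change at 61% of that stretch. At the transition state, C5-C6 is further along than C2-C8.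

B: And how does the path run as a whole?

A: The blind forecast that the path would run in one stage holds: along the path the bonds change in one stage.

B: And C5-C6 and C2-C8 beyond the saddle point?

A: Next, at 98% of the stretch of the path in which the bonds change the electronic energy at B3LYP-D3(BJ)/def2-SVP in the gas phase is 9.1 kcal/mol above the minimum at the reactant end of the path, with C5-C6 at 1.58 Å (bond order 0.94), C2-C8 at 2.57 Å (0.08). At 98% of that stretch the path is not yet at its end: the energy there lies 7.5 kcal/mol above the minimum at the product end of the path. The calculation gives a reaction energy of 1.6 kcal/mol in electronic energy between the minima at the two ends of the path at B3LYP-D3(BJ)/def2-SVP in the gas phase.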